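Which bonds have to be made and which broken in `N#Cc1ccc([N:7]=[N+:5]=[N-:2])cc1.C[C:4]([N+](=O)[O-])=[CH2:3]>>C[C@@:4]1([N+](=O)[O-])[N:2]=[N:5][N:7](c2ccc(C#N)cc2)[CH2:3]1`, and between which of the labelled atoms?

As drawn, from left to right, this step is a 1,3-dipolar cycloaddition of an azide to an alkene.

Two bonds have to be made: N7-C3 and N2-C4. No bond breaks outright, and two molecules become one. N7-N5 drops to a single bond, and C3-C4 drops to a single bond. N5-N2 is drawn as a double bond on both sides of the arrow.

What does the azide bring to these bonds? In `N#Cc1ccc([N:7]=[N+:5]=[N-:2])cc1` a chain of three nitrogen atoms hangs from a benzene ring. N7 is the nitrogen attached to the ring, N5 is the central nitrogen with the formal positive charge, and N2 is the terminal nitrogen with the formal negative charge. A cyano group stands on the ring carbon opposite the one that bears N7, and it takes no part in the bond changes.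

What does the alkene bring? In `C[C:4]([N+](=O)[O-])=[CH2:3]` the double bond joins C3 and C4. C3 is a methylene end with two hydrogens and no other substituent. C4 carries a methyl group and a nitro group, attached through the nitrogen of the nitro group.

Which end of the azide meets which end of the alkene? As drawn, N7, the nitrogen that bears the benzene ring, meets the methylene end C3. The terminal nitrogen N2 meets C4, the carbon with the methyl and nitro groups.

What is new in the product? In `C[C@@:4]1([N+](=O)[O-])[N:2]=[N:5][N:7](c2ccc(C#N)cc2)[CH2:3]1` a ring runs through C3, C4, N2, N5 and N7. The formal charges on N5 and N2 are gone, and C4 now bears four different substituents: methyl, nitro, N2 and C3.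

B3LYP-D3(BJ)/def2-SVP for energies, geometries and harmonic frequencies alike, ideal gases at 298.15 K and 1 atm each; in this class two molecules meet at the saddle point, and barriers count from the separated molecules. The Gibbs free energy of activation is the electronic barrier plus the changes in zero-point energy and thermal enthalpy, plus the entropy term, which is minus the temperature times the change in entropy. 12.4 kcal/mol in electronic energy, 26.0 kcal/mol in free energy: a correction of +13.6 kcal/mol. The entropy term alone comes to +13.1 kcal/mol: at the saddle point two molecules move as one unit, and free motion has turned into vibration. 470 reactions of the class are counted: their median correction is +13.9 kcal/mol, and four of five run from +12.9 kcal/mol to +15.1 kcal/mol; here it lies inside that range. A margin of 1.2 kcal/mol around the electronic barrier plus 13.9 kcal/mol took in at least four in five of these reactions: keep it for a further reaction. For this reaction the sum is 26.3 kcal/mol, the computed barrier 26.0 kcal/mol: a gap of 0.3 kcal/mol, inside the margin.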